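An ester group and a trifluoromethyl group sit at the reacting atoms of the step as drawn: `COC(=O)[CH:4]=[N+:5]=[N-:1].FC(F)(F)[N:8]=[CH2:6]>>COC(=O)[C@H:4]1[N:5]=[N:1][N:8](C(F)(F)F)[CH2:6]1`. As drawn, from left to right, this step is a 1,3-dipolar cycloaddition of a diazo compound to an imine.

What are the two molecules on the left? The diazo compound `COC(=O)[CH:4]=[N+:5]=[N-:1]` is a methyl ester. The carbonyl carbon of its ester group is bonded to C4, which also bears one hydrogen and opens the diazo chain C4, N5, N1, with a positive formal charge on N5 and a negative one on N1. The imine `[CH2:6]=[N:8]C(F)(F)F` has a methylene end, C6, double-bonded to N8, and N8 bears the trifluoromethyl group.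

What stands on the right? The product `COC(=O)[C@@H:4]1[CH2:6][N:8](C(F)(F)F)[N:1]=[N:5]1` is one molecule with no formal charges, built on a ring of five atoms in the sequence C4, N5, N1, N8, C6. C4 is a stereocentre here, drawn with one configuration, and the double bond of the ring lies between N5 and N1.

Which bonds differ between the two sides? C4-C6 forms and joins the two carbons. N1-N8 forms and joins the end of the diazo chain to the imine nitrogen. C4-N5 drops to a single bond, and C6-N8 drops to a single bond. No bond breaks as drawn.

The geometries come from B3LYP-D3(BJ)/def2-SVP and stay the same at both levels; the comparison is of electronic energies in the gas phase; reaction energies are differences between the separate, relaxed molecules of the two sides. From B3LYP/def2-SVP to B3LYP-D3(BJ)/def2-SVP this step's reaction energy goes from -13.7 kcal/mol to -19.2 kcal/mol: a shift of -5.5 kcal/mol. Over 68 counted steps of this class, the shift has its median at -7.8 kcal/mol; -9.2 kcal/mol to -6.0 kcal/mol holds eight of ten; among those counted, this step lies over that span. Given a further step of the class, take 7.8 kcal/mol off its reaction energy at B3LYP/def2-SVP to estimate the one at B3LYP-D3(BJ)/def2-SVP, give or take 1.8 kcal/mol, as far as that span reaches from the median; it is the shift's spread that the margin measures: how near either level comes to the true value is another matter. On this step: -13.7 kcal/mol less 7.8 kcal/mol gives -21.5 kcal/mol, against -19.2 kcal/mol at B3LYP-D3(BJ)/def2-SVP, 2.3 kcal/mol away, outside the margin.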